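Let us put the two pyrroles side by side on the board and read them as drawn. The amino member is `Cc1c[nH:7][c:8](N)[cH:1]1`, the hydrogen member is `Cc1c[nH:7][cH:8][cH:1]1`. In each, a five-membered ring holds the ring nitrogen N7, its neighbour C8, and then C1, which carries H1. A methyl group sits on the ring carbon beyond C1, the same in both. The one thing we change is the group on C8: an amino group in one case, a plain hydrogen in the other.

What has to happen? H1 moves from C1 to the carbon beside it. C1-H1 breaks and C8-H1 forms, and the three reacting atoms make a ring of three at the transition state. For the amino member the whole step is `Cc1c[nH:7][c:8](N)[cH:1]1>>CC1=[C-:1][C@@H:8](N)[NH:7][CH+]1`. The varied group therefore sits directly on an atom that receives a bond.

From the structures alone, the forecaster pictured H1 as something like a proton handed across, and it thought that C8 would take on positive character on the way. The forecaster reasoned that in the hydrogen member only the lone pair of N7 could support that character. With the amino group a second nitrogen lone pair would flank C8, and the reactant was expected to profit from the amino group by a smaller amount. The amino member should then have the lower barrier.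

Before we write any energy, the convention: barriers are counted from the minimum at the reactant end of the path; unless something else is named they are given in electronic energy, in the gas phase, at ωB97M-V/def2-TZVP//B3LYP-D3(BJ)/def2-SVP. For the two climbs the calculation gives that the barrier in electronic energy above the minimum at the reactant end of the path at ωB97M-V/def2-TZVP//B3LYP-D3(BJ)/def2-SVP in the gas phase of the amino member and that of the hydrogen member lie 0.9 kcal/mol apart, which counts as about the same.

Now we look at each transition state. A word on the quantities we use: the bond orders are of Wiberg's kind, in the IAO basis and the charges are IAO charges, at B3LYP-D3(BJ)/def2-SVP. We start at C8, where the group stands, and the calculation finds that the charge on C8 at the transition state of the hydrogen member, -0.12 e, is more negative than that at the transition state of the amino member, 0.12 e. For the migrating hydrogen, the charge on H1 at the transition state of the amino member, 0.20 e, is more negative than that at the transition state of the hydrogen member, 0.23 e. Beyond these, the two members are about the same in the charge on C1 and the synchronicity, all at the transition state.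

How far have the two bonds come? In one case C1-H1 and C8-H1 are about equally far along at the transition state of the amino member, and likewise at the transition state of the hydrogen member, C1-H1 and C8-H1 are about equally far along. On the average progress, the mean share of their change in bond order that the two forming and breaking bonds have made at the transition state of the hydrogen member, 65%, is smaller than that at the transition state of the amino member, 71%. As for the place along the path, the transition state is late in both members.

Where does the step end? The calculation gives that the reaction energy in electronic energy between the minima at the two ends of the path at ωB97M-V/def2-TZVP//B3LYP-D3(BJ)/def2-SVP in the gas phase for the amino member, 65.5 kcal/mol, is higher than that for the hydrogen member, 63.9 kcal/mol.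

That brings us back to the question we began with, and here the blind forecast that the amino member would have the lower barrier does not hold: the barrier in electronic energy above the minimum at the reactant end of the path at ωB97M-V/def2-TZVP//B3LYP-D3(BJ)/def2-SVP in the gas phase for the hydrogen member, 72.8 kcal/mol, and that for the amino member, 71.8 kcal/mol, are about the same.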